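`C[Si](C)(C)/[CH:4]=[CH:3]\[CH:5]=[CH:8]/[CH:1]=[CH2:2]`

One new bond, C2-C4, has to be made, and no connection between two atoms has to be broken, in `C[Si](C)(C)/[CH:4]=[CH:3]\[CH:5]=[CH:8]/[CH:1]=[CH2:2]>>C[Si](C)(C)[C@@H:4]1[CH2:2][CH:1]=[CH:8][CH:5]=[CH:3]1`. As drawn, from left to right, this step is a 6 pi electrocyclic ring closure. The reactant is an open chain of six carbons, running C4, C3, C5, C8, C1, C2, with three double bonds, C3-C4, C8-C5 and C2-C1, joined by the single bonds C5-C3 and C1-C8. C2 is a methylene end and bears two hydrogens. C4, the opposite end, bears one hydrogen and a trimethylsilyl group, attached through silicon. Each of the inner chain carbons, C3, C5, C8 and C1, bears one hydrogen and no further substituent. As drawn, C3 and C1 stand cis across the C8-C5 double bond, and the silicon and C5 stand cis across the C3-C4 double bond. Of the two chain ends that meet in the new bond, C4 carries the silyl group and C2 carries hydrogens alone. C2-C1, C8-C5 and C3-C4 each drop to a single bond. C1-C8 and C5-C3 each rise to a double bond. The product is a six-membered carbocycle, a cyclohexadiene, closed by the new bond C2-C4. In it C2 is a ring methylene, and C4 is a ring carbon with four single bonds, to C2, C3, silicon and hydrogen, drawn with one defined configuration. Gas phase, electronic energies, barriers from the reactant at its lowest located minimum; the geometries come from B3LYP-D3(BJ)/def2-SVP. The barrier of this step: 27.9 kcal/mol at B3LYP-D3(BJ)/def2-SVP; 28.7 kcal/mol at B3LYP-D3(BJ)/def2-TZVP; the move, +0.8 kcal/mol. Of its class 171 steps are computed alike: for them that move has a median of +0.6 kcal/mol, and eight of ten lie between +0.1 kcal/mol and +1.0 kcal/mol: this step lies inside that span. The barrier at B3LYP-D3(BJ)/def2-SVP with the class's median added came within 0.5 kcal/mol of the barrier at B3LYP-D3(BJ)/def2-TZVP in eight of ten or more of these steps: allow for as much on a next step of the class. Tried on this step: 28.5 kcal/mol expected, 28.7 kcal/mol found at B3LYP-D3(BJ)/def2-TZVP: off by 0.2 kcal/mol, inside the allowance.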